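`C[C:1]1=[C:8](c2ccc(C#N)cc2)[O:5][C:4](=[O:10])[C:3]1=[O:6]`

Start with what hangs on the ring: a methyl group sits on C1 and a para-cyanophenyl group sits on C8, in `C[C:1]1=[C:8](c2ccc(C#N)cc2)[O:5][C:4](=[O:10])[C:3]1=[O:6]>>C[C:1]([C:8](c1ccc(C#N)cc1)=[O:5])=[C:3]=[O:6].[C-:4]#[O+:10]`. The step drawn here, read from left to right, is a loss of carbon monoxide from a furan-2,3-dione to an alpha-oxoketene.

On the left stands one molecule, a five-membered ring made of C1, C8, O5, C4 and C3. C1 and C8 share the carbon-carbon double bond of the ring. O5 is the ring oxygen, bonded to C8 on one side and to C4 on the other. C4 and C3 are neighbouring carbonyl carbons, C4 bearing O10 and C3 bearing O6. C3 is also bonded to C1, and that closes the ring.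

On the right stand two molecules. One is an open chain, with C1 between C8 and C3. C3 ends in O6 at the ketene end of the chain, and C8 is a ketone carbon bearing O5. The other is carbon monoxide, made of C4 and O10, with a formal negative charge on C4 and a formal positive charge on O10.

Two bonds break: O5-C4 and C4-C3. On the left C4 is bonded to O5, C3 and O10; on the right O10 is its sole partner, and C4-O10 rises to a triple bond. The drawing has no new bond between atoms that were unbonded on the left. O5-C8 rises to a double bond. C3-C1 rises to a double bond. C1-C8 drops to a single bond.

The energies are electronic, in the gas phase; by reaction energy is meant the difference between the separate, relaxed molecules of the two sides; the two levels differ in how the energy is computed, not in the structures: the geometries are those of B3LYP-D3(BJ)/def2-SVP. This step's reaction energy is 21.4 kcal/mol at B3LYP/def2-SVP and 24.4 kcal/mol at B3LYP-D3(BJ)/def2-SVP; the shift is +3.0 kcal/mol. Among the 350 steps counted for this class, the same change of level shifts the reaction energy by +3.0 kcal/mol in the median, by +2.6 kcal/mol to +3.2 kcal/mol in eight of ten; this step is among those counted and lies inside that span. With a further step of this class in hand, the class's rule gives that step's reaction energy at B3LYP-D3(BJ)/def2-SVP as the one at B3LYP/def2-SVP plus 3.0 kcal/mol, allowing 0.4 kcal/mol, as far as that span reaches from the median; that margin is on the change of level alone. Worked on this step, 21.4 kcal/mol plus 3.0 kcal/mol makes 24.4 kcal/mol: the value at B3LYP-D3(BJ)/def2-SVP, to the tenth. For steps of this kind the more reliable ωB97M-V/def2-TZVP puts the reaction energy about 8 kcal/mol lower than B3LYP-D3(BJ)/def2-SVP does, which would make it about +16 kcal/mol for this step.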